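Here is the step as drawn: `N#Cc1[c:3](c2c(-c3ccccc3)c(Br)sc2[nH]c1=O)[O-:6].[Br:4][CH2:5]C=C>>c1ccc(cc1)-c1c(Br)sc2[nH]c(=O)c([c:3](c21)[O:6][CH2:5]C=C)C#N.[Br-:4]`. In the substrate, O6 carries the negative charge and sits on ring carbon C3. One ring neighbour of C3 bears the cyano group, and the other is a carbon shared by the two fused rings. In the allyl bromide, C5 is a methylene carbon with Br4 on one side and the vinyl group on the other. Between the two sides of the drawing, O6-C5 forms and C5-Br4 breaks, which gives the allyl ether and bromide.

The drawing shows an SN2 attack on an alkyl halide by an aryloxide.

How high is the barrier for this step? Does its height change with the kind of energy quoted? And where does the count begin? For the numbers here, energies are gas-phase electronic energy, counted from the separated molecules, if nothing else is said. Both energies and geometries were computed with the neural network potential OrbMol v2.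

The step faces a 10.7 kcal/mol barrier, in electronic energy, above the separate molecules. Next comes the kind of energy a synthetic chemist tends to ask for. The treatment after Grimme places each vibration's entropy between that of a harmonic oscillator and that of a free rotor, closer to the rotor the softer the vibration, while zero-point energy and enthalpy stay harmonic. The same saddle point carries a 24.3 kcal/mol barrier, in free energy (Grimme's treatment of low modes, at 298 K and 1 atm), above the separated molecules. Free energy in place of electronic energy raises the barrier measured from the isolated molecules by 13.6 kcal/mol. The path was followed from one starting conformer.

That leaves the question of the zero, and two partners offer two places to count from. Back in electronic energy, this step shows a 23.2 kcal/mol barrier, in electronic energy, above the complex of both partners. From the partners' complex the electronic barrier is 12.5 kcal/mol higher than from the isolated molecules. Its free-energy counterpart is a 22.9 kcal/mol barrier, in free energy, above the partners' complex. The potential mimics ωB97M-V in def2-TZVPD.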